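Look at the two molecules as drawn, `[NH2:9][CH2:6][OH:3]` and `[H]/[N:4]=[N:2]\[H]`. In the first, the methylene carbon C6 carries two groups: the hydroxyl group with O3 on one side, the amino group with N9 on the other, and H9 is one of the hydrogens on N9. In the second, N4 and N2 are joined by a double bond, and each of them bears one hydrogen.

What has to happen to reach `[NH:9]=[CH2:6]` and `[NH2:4][NH:2][OH:3]`? Go through the bonds in turn. N9-H9 breaks and H9-N4 forms, which moves the hydrogen across to the other molecule. C6-O3 breaks and O3-N2 forms, which moves the whole hydroxyl group across as well. What remains of the first molecule is held by C6-N9, which rises to a double bond, while N2-N4 drops to a single bond.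

Now name the atoms involved: H9, N9, C6, O3, N2, N4. At the saddle point these reacting atoms form a ring of six.

How high is that saddle point, and how much does the answer depend on the level you ask? You need a convention for that: what follows is electronic energy at B3LYP-D3(BJ)/def2-SVP in the gas phase wherever nothing else is named, with each barrier counted from the separated molecules. The geometries were optimised at that level, the saddle point and the minima alike. There the calculation gives a barrier of 42.6 kcal/mol in electronic energy above the separated molecules at B3LYP-D3(BJ)/def2-SVP in the gas phase. For the two sides of the step it gives a reaction energy of 22.0 kcal/mol in electronic energy between the separate, relaxed molecules of the two sides at B3LYP-D3(BJ)/def2-SVP in the gas phase.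

Next, take another functional as a single point. The calculation gives a barrier of 57.8 kcal/mol in electronic energy above the separated molecules at M06-2X/def2-TZVP//B3LYP-D3(BJ)/def2-SVP in the gas phase. As for the shift, going from B3LYP-D3(BJ)/def2-SVP to M06-2X/def2-TZVP//B3LYP-D3(BJ)/def2-SVP, in electronic energy in the gas phase, raises the barrier, counted from the separated molecules, by 15.3 kcal/mol. Beside it stands a reaction energy of 23.8 kcal/mol in electronic energy between the separate, relaxed molecules of the two sides at M06-2X/def2-TZVP//B3LYP-D3(BJ)/def2-SVP in the gas phase.

And the third functional? The calculation gives a barrier of 55.6 kcal/mol in electronic energy above the separated molecules at ωB97M-V/def2-TZVP//B3LYP-D3(BJ)/def2-SVP in the gas phase, with a reaction energy of 23.2 kcal/mol in electronic energy between the separate, relaxed molecules of the two sides at ωB97M-V/def2-TZVP//B3LYP-D3(BJ)/def2-SVP in the gas phase. Against the level of the geometry, going from B3LYP-D3(BJ)/def2-SVP to ωB97M-V/def2-TZVP//B3LYP-D3(BJ)/def2-SVP, in electronic energy in the gas phase, raises the barrier, counted from the separated molecules, by 13.1 kcal/mol.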